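A: The bonds to name in `C[C:7]([CH3:9])=[C:8](C)[N-:10][N+:1]#[C:2]CC#N>>C[C:7](=[CH2:9])/[C:8](C)=[N:10]\[N:1]=[CH:2]\CC#N` are H9-C9, which breaks, and H9-C2, which forms. C9-C7 rises to a double bond, C8-N10 rises to a double bond, C7-C8 drops to a single bond, and N1-C2 drops from a triple to a double bond.

B: So H9 travels from the methyl carbon C9 to the nitrile carbon C2. Where are the formal charges?

A: In the drawn reactant, N10 bears the negative charge and N1 the positive charge. The drawn product has no formal charges.

B: What do we call this step?

A: The step drawn here, read from left to right, is a [1,6] shift of hydrogen from a methyl group, cis to the dipole on the far carbon of the vinyl group, to the nitrile carbon of an N-vinyl nitrile imine, giving an azine. This shift is one of two rival steps of this nitrile imine, and this calculation does not show it to beat the other, ring closure to a 4H-pyrazole.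

B: How high is the saddle point, then, and what does "the barrier" mean while the kind of energy and the starting point of the count are still open?

A: We need one convention to begin with. Unless something else is named, an energy here is an electronic energy at ωB97M-V/def2-TZVP on geometries from B3LYP-D3(BJ)/def2-SVP in the gas phase and a barrier is counted from the reactant at its lowest located minimum. On that footing the step has a barrier that comes to 25.9 kcal/mol above the reactant at its lowest located minimum, in electronic energy at ωB97M-V/def2-TZVP//B3LYP-D3(BJ)/def2-SVP in the gas phase.

B: What comes next, going through the kinds of energy?

A: Zero-point energy is the vibrational energy that a molecule keeps even in its lowest vibrational state. With that term comes a barrier that comes to 23.0 kcal/mol above the reactant at its lowest located minimum, in electronic energy with zero-point energy at ωB97M-V/def2-TZVP//B3LYP-D3(BJ)/def2-SVP in the gas phase.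

B: And enthalpy?

A: Enthalpy brings a barrier that comes to 22.3 kcal/mol above the reactant at its lowest located minimum, in enthalpy at ωB97M-V/def2-TZVP//B3LYP-D3(BJ)/def2-SVP in the gas phase.

B: Free energy?

A: The harmonic treatment brings a barrier that comes to 23.9 kcal/mol above the reactant at its lowest located minimum, in free energy (harmonic, 1 atm) at ωB97M-V/def2-TZVP//B3LYP-D3(BJ)/def2-SVP in the gas phase. The treatment of low modes brings a barrier that comes to 23.8 kcal/mol above the reactant at its lowest located minimum, in free energy (low modes after Grimme, 1 atm) at ωB97M-V/def2-TZVP//B3LYP-D3(BJ)/def2-SVP in the gas phase.

B: Does the standard state enter?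

A: In the other standard state, the harmonic treatment brings a barrier that comes to 23.9 kcal/mol above the reactant at its lowest located minimum, in free energy (harmonic, 1 M) at ωB97M-V/def2-TZVP//B3LYP-D3(BJ)/def2-SVP in the gas phase. The low-mode treatment brings a barrier that comes to 23.8 kcal/mol above the reactant at its lowest located minimum, in free energy (low modes after Grimme, 1 M) at ωB97M-V/def2-TZVP//B3LYP-D3(BJ)/def2-SVP in the gas phase.

B: What about the method used for the geometries?

A: For the zero-point term, at B3LYP-D3(BJ)/def2-SVP in the gas phase, electronic energy with zero-point energy in place of electronic energy lowers the barrier, counted from the reactant at its lowest located minimum, by 2.9 kcal/mol. For enthalpy, at B3LYP-D3(BJ)/def2-SVP in the gas phase, enthalpy in place of electronic energy lowers the barrier, counted from the reactant at its lowest located minimum, by 3.6 kcal/mol.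

B: From where else can the count start?

A: The path has a starting point of its own, and the count from it shows a barrier that comes to 22.7 kcal/mol above the minimum at the reactant end of the path, in electronic energy at ωB97M-V/def2-TZVP//B3LYP-D3(BJ)/def2-SVP in the gas phase.

B: Where does the step lead?

A: It leads to the azine `C=C(C)/C(C)=N\N=C\CC#N`. The step has a -32.1 kcal/mol reaction energy between the minima at the two ends of the path, in electronic energy at ωB97M-V/def2-TZVP//B3LYP-D3(BJ)/def2-SVP in the gas phase. The calculation also gives a -26.1 kcal/mol reaction energy between the minima at the two ends of the path, in electronic energy at B3LYP-D3(BJ)/def2-SVP in the gas phase.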